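`CC(C)[C:7]([O:5][CH2:9][CH:6]=[CH2:1])=[S:4]`

An isopropyl group sits on C7, next to the reacting atoms. C7 also bears the sulfur S4 by a double bond and the oxygen O5 by a single bond, and O5 carries an allyl chain that runs from C9 through C6 to C1, with the double bond between C6 and C1. The reaction as drawn is `CC(C)[C:7]([O:5][CH2:9][CH:6]=[CH2:1])=[S:4]>>CC(C)[C:7](=[O:5])[S:4][CH2:1][CH:6]=[CH2:9]`. As drawn, from left to right, this step is a concerted [3,3] rearrangement of an O-allylic thiono compound to the S-allylic thiolo compound. The new bond S4-C1 forms and O5-C9 breaks. C7-O5 rises to a double bond while S4-C7 drops to a single bond. C9-C6 rises to a double bond while C6-C1 drops to a single bond.

The forecaster reasoned that trading a carbon-sulfur double bond for a carbon-oxygen double bond would make the step strongly downhill, and it concluded that the transition state should be early. The forecaster thought that the soft and polarizable sulfur would reach easily toward the incoming carbon, and it expected this to keep the barrier down. The forecaster argued that large sulfur would make long bonds, so the new carbon-sulfur bond should be only partly formed at the transition state, while the carbon-oxygen bond should already be stretched. It concluded that carbon-oxygen cleavage would run ahead of carbon-sulfur formation. The forecaster judged that both changes would belong to a single event with one saddle point and no intermediate.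

Unless something else is named, an energy here is an electronic energy at B3LYP-D3(BJ)/def2-SVP in the gas phase, and a barrier is counted from the minimum at the reactant end of the path. By bond order is meant the Wiberg bond order in the IAO basis, by charge the IAO charge. Along the path, the bonds to look at are S4-C1 and O5-C9. 3% into the stretch of the path in which the bonds change, the electronic energy at B3LYP-D3(BJ)/def2-SVP in the gas phase stands at 19.7 kcal/mol above the minimum at the reactant end of the path; S4-C1 is 2.86 Å long (bond order 0.04), O5-C9 is 1.48 Å long (0.86). Where on the path does the transition state lie? The transition state lies at 37% of the stretch of the path in which the bonds change. The ring of S4, C7, O5, C9, C6 and C1 is a chair at the transition state.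

How high is that saddle point? The calculation assigns it a barrier of 34.7 kcal/mol in electronic energy above the minimum at the reactant end of the path at ωB97M-V/def2-TZVP//B3LYP-D3(BJ)/def2-SVP in the gas phase. The path's own profile has a barrier of 30.1 kcal/mol in electronic energy above the minimum at the reactant end of the path at B3LYP-D3(BJ)/def2-SVP in the gas phase. The blind forecast of 27.0 kcal/mol for the barrier in electronic energy above the minimum at the reactant end of the path at B3LYP-D3(BJ)/def2-SVP in the gas phase came out 3.1 kcal/mol too low.

Do S4-C1 and O5-C9 change together or one after the other? The blind forecast that O5-C9 would change before S4-C1 along the path has the numbers leaning its way: the bond orders past the saddle point, given below, put O5-C9 ahead, though not by enough on every measure for a firm call. How far have these two bonds gone at the transition state? The blind forecast that the transition state would be early does not hold: the two forming and breaking bonds have made 40% of their change in bond order at the transition state, on average: by that measure (under 40% early, over 60% late) it is central; where it lies on the way, in per cent of the stretch, is another measure. The blind forecast that the path would run in one stage holds: the path runs in one stage.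

Past the saddle point, the bonds to look at are again S4-C1 and O5-C9. 75% into the stretch of the path in which the bonds change, the electronic energy at B3LYP-D3(BJ)/def2-SVP in the gas phase stands at 17.0 kcal/mol above the minimum at the reactant end of the path; S4-C1 is 2.24 Å long (bond order 0.73), O5-C9 is 2.31 Å long (0.08). The point at 75% of that stretch is not the path's end: its energy stands 28.3 kcal/mol above the minimum at the product end of the path. The calculation gives a reaction energy of -11.3 kcal/mol in electronic energy between the minima at the two ends of the path at B3LYP-D3(BJ)/def2-SVP in the gas phase.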